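Which of the two orientations in which `CS(=O)(=O)N=[N+]=[N-]` can add across the double bond of `C=CCCC` comes out favoured in the calculation, and what distinguishes the two transition states?

The bonds change in a ring of five atoms: the three nitrogens of the azide chain and the two carbons of the alkene. The labels show which atom is which. In `CS(=O)(=O)[N:3]=[N+:1]=[N-:7]` N3 carries the methylsulfonyl group, N1 stands in the middle of the chain and N7 is the terminal nitrogen, with nothing attached to it beyond N1. In `CCC[CH:9]=[CH2:6]` C9 carries the propyl chain and one hydrogen, while C6 is the methylene end. The chain has two ends and the alkene has two carbons, and that gives two ways of pairing them.

The first way is the substituted carbon at terminal nitrogen path, `CS(=O)(=O)[N:3]=[N+:1]=[N-:7].CCC[CH:9]=[CH2:6]>>CCC[C@H:9]1[N:7]=[N:1][N:3](S(C)(=O)=O)[CH2:6]1`. N3-C6 forms and N7-C9 forms, and the ring of `CCC[C@@H]1CN(S(C)(=O)=O)N=N1` closes with the propyl-bearing carbon bonded to the terminal nitrogen and the methylene carbon bonded to the sulfonyl-bearing nitrogen. The second way is the substituted carbon at substituted nitrogen path, `CS(=O)(=O)[N:3]=[N+:1]=[N-:7].CCC[CH:9]=[CH2:6]>>CCC[C@H:9]1[N:3](S(C)(=O)=O)[N:1]=[N:7][CH2:6]1`. N3-C9 forms and N7-C6 forms, and the ring of `CCC[C@@H:9]1[CH2:6][N:7]=[N:1][N:3]1S(C)(=O)=O` closes with the propyl-bearing carbon bonded to the sulfonyl-bearing nitrogen and the methylene carbon bonded to the terminal nitrogen. On both paths N3-N1 drops to a single bond, and the link between the two alkene carbons drops to a single bond as well. Both products are five-membered rings made of the same atoms, and they differ in which carbon stands on which end of the nitrogen chain.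

The charges are IAO charges and the bond orders are of Wiberg's kind, in the IAO basis, at B3LYP-D3(BJ)/def2-SVP. Three things are open. How far have the new bonds come at each transition state? How high is each barrier? And how is charge spread over the ring atoms at each of the two saddle points?

Take the substituted carbon at terminal nitrogen path to its saddle point. At this transition state N3-C6 has covered 33% of the way to its product bond order at the transition state of the substituted carbon at terminal nitrogen path, and N7-C9 has covered 36% of the way to its product bond order. Now the substituted carbon at substituted nitrogen path, with its own pair of new bonds: N3-C9 has covered 29% of the way to its product bond order at the transition state of the substituted carbon at substituted nitrogen path, and N7-C6 has covered 38% of the way to its product bond order. For the position of these saddle points on their paths, the transition state is early in both paths.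

Both paths start from the same two molecules. What follows is electronic energy at ωB97M-V/def2-TZVP on geometries from B3LYP-D3(BJ)/def2-SVP in the gas phase, with each barrier counted from the separated molecules, wherever nothing else is named. For the two orientations, from the substituted carbon at terminal nitrogen path to the substituted carbon at substituted nitrogen path the barrier in electronic energy above the separated molecules at ωB97M-V/def2-TZVP//B3LYP-D3(BJ)/def2-SVP in the gas phase goes down by 1.4 kcal/mol, from 19.2 kcal/mol to 17.8 kcal/mol. As the verdict, the substituted carbon at substituted nitrogen path is favoured over the substituted carbon at terminal nitrogen path, of the paths computed.

The ring products come next. The reaction energy in electronic energy between the separate, relaxed molecules of the two sides at ωB97M-V/def2-TZVP//B3LYP-D3(BJ)/def2-SVP in the gas phase on the substituted carbon at terminal nitrogen path, -31.5 kcal/mol, and that on the substituted carbon at substituted nitrogen path, -32.1 kcal/mol, are about the same.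

Turn now to the ring atoms at the two saddle points, one pair at a time, starting with the alkene carbons. Here the calculation has C6 with a charge of -0.24 e at the transition state of the substituted carbon at terminal nitrogen path and C9 with a charge of -0.12 e. In the other orientation the same two carbons show C6 with a charge of -0.29 e at the transition state of the substituted carbon at substituted nitrogen path and C9 with a charge of -0.06 e. The sulfonyl-bearing nitrogen is next, and the optimised structures have N3 with a charge of -0.46 e at the transition state of the substituted carbon at terminal nitrogen path, against N3 with a charge of -0.48 e at the transition state of the substituted carbon at substituted nitrogen path. The terminal nitrogen remains. The charge on N7 at the transition state of the substituted carbon at terminal nitrogen path, -0.11 e, and that at the transition state of the substituted carbon at substituted nitrogen path, -0.11 e, are about the same.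

Finally, the barrier in electronic energy above the separated molecules at B3LYP-D3(BJ)/def2-SVP in the gas phase on the substituted carbon at terminal nitrogen path, 12.2 kcal/mol, is higher than that on the substituted carbon at substituted nitrogen path, 10.5 kcal/mol.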